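The forecaster saw only the structures, the bonds that change, the level and the medium; every number of the calculation stayed hidden from it. The reaction as drawn is `C=[C:8](C)[CH3:5].N[NH2:3]>>C=[C:8](C)[NH:3]N.[CH4:5]`. Partner A is `N[NH2:3]`, which bears H3 and N3, and partner B is `C=[C:8](C)[CH3:5]`, which bears C5 and C8. C5 is a methyl carbon on the alkene carbon C8, and N3 is one of the two nitrogens of partner A. From the drawing, C5-C8 and N3-H3 break, and C5-H3 and C8-N3 form. The reacting atoms make a ring of four atoms at the transition state.

The forecaster pictured a four-center exchange that would draw no favorable polar or pericyclic help. It reasoned that C5 would have to accept a hydrogen and stay partly bound to C8. It thought that carbon would offer no low-lying orbitals to bridge that arrangement well. The alkene at C8 was thought to help only slightly. The second nitrogen of partner A was thought to make N3 a slightly better nucleophile, and the forecaster judged that this could not rescue the geometry. The forecaster concluded that the cyclic arrangement would govern the barrier. It assumed that the bonds lost and the bonds gained would nearly balance in energy. The forecaster expected all four bonds to stand at a similar stage of change. C8-N3 should still be long at the saddle point, and N3-H3 should be clearly stretched with H3 near the midpoint between N3 and C5. The forecaster inferred that the transition state would sit centrally along the path.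

The calculation finds a single imaginary frequency of 596i cm-1, and C5-H3 makes up 84% of the stretching of the four forming and breaking bonds in the imaginary mode. The path has a single stage. The bond between N3 and H3 enters with an N3-H3 distance of 1.02 Å at the reactant end of the path and stands at an N3-H3 distance of 1.06 Å at the transition state. The forecast of 1.30 Å for N3-H3 is 0.24 Å longer than the calculated value. The carbon-nitrogen bond comes with a C8-N3 distance of 1.40 Å at the product end of the path and a C8-N3 distance of 1.49 Å at the transition state. The forecast of 1.95 Å for C8-N3 is 0.46 Å longer than the calculated value. The remaining pair stands at a C5-H3 distance of 1.95 Å and a C5-C8 distance of 2.32 Å.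

The bond orders are of Wiberg's kind, in the IAO basis and the charges are IAO charges, at B3LYP-D3(BJ)/def2-SVP. The bond order of C8-N3 at the transition state, 0.90, is larger than that of C5-H3, 0.11. The bond order of C5-C8 at the transition state, 0.31, is smaller than that of N3-H3, 0.74. As a share of the whole change, C8-N3 stands at 80% of its change in bond order at the transition state, and C5-C8 stands at 70% of its change in bond order. Of the two bonds to the hydrogen, N3-H3 stands at 21% of its change in bond order, and C5-H3 stands at 11% of its change in bond order. The four bonds thus stand further apart in their stage of change than the forecaster expected. The four forming and breaking bonds have made 46% of their change in bond order on average, with a synchronicity of 0.57 at the transition state. The blind forecast that the transition state would be central holds: this is a central transition state. In the sequence of events, along the path C8-N3 changes before N3-H3, and along the path N3-H3 and C5-H3 change together.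

Charge moves between the partners as well. N3 carries -0.46 e on N3 at the reactant end of the path and -0.11 e on N3 at the transition state. C5 carries -0.39 e on C5 at the reactant end of the path and -0.75 e on C5 at the transition state. Partner A has given up 0.55 e of charge at the transition state, and partner B has taken up 0.55 e of charge at the transition state.

The energy of the step remains. The level is ωB97M-V/def2-TZVP//B3LYP-D3(BJ)/def2-SVP in the gas phase and the energies are given in electronic energy, unless something else is named; a barrier is counted from the complex of the two partners. On the cost of reshaping the partners, the electronic distortion energy of partner B at B3LYP-D3(BJ)/def2-SVP in the gas phase, 103.1 kcal/mol, is larger than that of partner A, 7.9 kcal/mol. The 7.9 kcal/mol of electronic energy to distort partner A, the 103.1 kcal/mol of electronic energy to distort partner B and the electronic interaction energy of -36.1 kcal/mol between them add up to the barrier of 74.9 kcal/mol in electronic energy above the separated molecules at B3LYP-D3(BJ)/def2-SVP in the gas phase. For the balance of the step, the calculation has a reaction energy of -0.8 kcal/mol in electronic energy between the minima at the two ends of the path at ωB97M-V/def2-TZVP//B3LYP-D3(BJ)/def2-SVP in the gas phase. The climb comes out as a barrier in electronic energy above the complex of the two partners at ωB97M-V/def2-TZVP//B3LYP-D3(BJ)/def2-SVP in the gas phase that comes to 86.3 kcal/mol. The blind forecast of 88.0 kcal/mol for the barrier in electronic energy above the complex of the two partners at ωB97M-V/def2-TZVP//B3LYP-D3(BJ)/def2-SVP in the gas phase lies 1.7 kcal/mol over the calculated value and counts as a hit.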